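How high is the barrier of the step `C(C[N:3](CC(=C1CCN(c2c(cc3c(=O)c(cn(C4CC4)c3c2OC)C(O)=O)F)CC1)Cl)C(C)C)C[CH2:7][Br:4]>>c1(F)c(N2CCC(CC2)=C(Cl)C[N+:3]2(C(C)C)CCC[CH2:7]2)c(c2n(cc(c(=O)c2c1)C(=O)O)C1CC1)OC.[Br-:4]`, and how long are N3-C7 and C7-Br4 at its transition state?

On seeing the structures, the forecaster reasoned that N3 would attack C7 from the back side and expel bromide. The change drawn is a displacement of bromide by an amine of the same chain, which closes a ring. In the reactant N3 is a neutral amine that bears an isopropyl group, a methylene group on the chlorinated alkene and the four-carbon chain that ends in C7. The product has a five-membered ring around a positively charged nitrogen, and bromide stands apart as an anion.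

The forecaster reasoned that in the gas phase nothing would stabilise the growing separation of charge. It reasoned that the transition state would be reached largely through the attraction between the developing ammonium centre and the departing bromide. The forecaster expected a well stretched carbon-bromine bond and a fairly advanced nitrogen-carbon bond at that point. Bromide should carry charge readily, and that should lower the cost. The chain should bend the angle at the attacked carbon somewhat, and some overlap should be lost. The groups on the nitrogen should add a cost as it becomes quaternary, but they should also help through polarisation. The forecaster assumed that some internal dispersion contacts of the reactant would be given up. The part of the molecule remote from the nitrogen should act mainly as a polarisable spectator. The forecaster weighed these effects and fixed a value for the barrier; it also judged how long the two changing bonds should be at the saddle point.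

Structures and energies were obtained with OrbMol v2, a neural network potential. The measure is gas-phase electronic energy, from the minimum on the reactant side.

This step has a barrier of 27.0 kcal/mol. The blind guess of 22.0 kcal/mol for the barrier came out 5.0 kcal/mol too low. The balance of the step as a whole is a reaction energy of -6.6 kcal/mol, from start to end of the path, the products lying together as an ion pair. A single initial conformer underlies the barrier.

Now the geometry. The bond orders are Wiberg's, from GFN2-xTB. On the bromine side, the optimised structure shows a C7-Br4 distance of 1.95 Å at the path's start. Next comes C7-Br4 with a bond order of 0.58 at the transition state, beside C7-Br4 of length 2.45 Å at the saddle point. The guess of 2.50 Å for C7-Br4 came out 0.05 Å too long.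

On the nitrogen side, the new ring bond has an N3-C7 length of 1.51 Å at the end of the path. The same bond also shows N3-C7 with a bond order of 0.31 at the saddle point, beside an N3-C7 separation of 2.07 Å in the transition structure. The forecast of 2.08 Å for N3-C7 proved 0.01 Å too long. The potential imitates ωB97M-V in def2-TZVPD.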